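`C[BH-:8](C)[N+:3](C1CC1)=[CH2:9]>>C[B:8](C)[N:3](C1CC1)[CH3:9]`

`C[BH-:8](C)[N+:3](c1cccc(Cl)c1)=[CH2:9]>>C[B:8](C)[N:3](c1cccc(Cl)c1)[CH3:9]`

Each of the two reactions drawn here, read from left to right, is a hydride shift from boron to carbon in the Lewis adduct of a borane and an imine.

One group on N3 separates the two drawings: the cyclopropyl member carries a three-membered carbon ring there, bonded through one ring carbon, and the 3-chlorophenyl member carries a benzene ring with a chlorine at the meta position. Everything else is shared. Each starting molecule is overall neutral, with two opposite formal charges side by side. N3 is positive, with a double bond to the methylene carbon C9 and a single bond to B8. B8 is negative and bears two methyl groups and the hydrogen H8. In both members, H8-C9 forms and B8-H8 breaks in the same step, taking the hydrogen from boron to the carbon on the neighbouring nitrogen. C9-N3 drops to a single bond. The changed group stands in neither the forming bond nor the breaking one. It sits on N3, the atom next to both B8 and C9, and in the 3-chlorophenyl member the chlorine lies further off on the ring. Each product has no formal charges: N3 bears a dimethylboryl group, a new methyl group built from C9, and the changed group.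

The energies in both media rest on the geometries optimised in the gas phase; the two barriers have the same kind of zero: the reactant at its lowest located minimum; every barrier below is an electronic energy at B3LYP-D3(BJ)/def2-SVP; at 1.0 kcal/mol or less a gap counts as too close to call.

In the gas phase, the cyclopropyl member has a barrier of 27.7 kcal/mol and the 3-chlorophenyl member one of 24.6 kcal/mol; between the two lies a gap of 3.1 kcal/mol, the 3-chlorophenyl member being the lower.

The cyclopropyl member comes to a barrier of 30.2 kcal/mol in a conductor-like polarizable continuum model of acetonitrile, the 3-chlorophenyl member to one of 26.6 kcal/mol, a gap of 3.6 kcal/mol with the 3-chlorophenyl member as the lower.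

From the gas phase to the conductor-like model of acetonitrile the cyclopropyl member's barrier moves by +2.5 kcal/mol and the 3-chlorophenyl member's by +2.0 kcal/mol; the 3-chlorophenyl member's barrier less the cyclopropyl member's makes a gap of -3.1 kcal/mol before the change and of -3.6 kcal/mol after, a move of 0.5 kcal/mol.

With 115 pairs of 80 reactions of this class counted, by size, the median move is 2.7 kcal/mol for a barrier and 0.5 kcal/mol for a gap, and eight gaps of ten move by 1.0 kcal/mol or less; among the 75 pairs with a called gap in the gas phase the order is the same in the conductor-like model of acetonitrile for 65, the other way round for none and too close to call for 10; the count takes in this pair too.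

Should a further pair of this class come up, what the gap is in the gas phase serves as the estimate in the conductor-like model of acetonitrile, and eight of ten stay within 1.0 kcal/mol of that; a barrier by itself moves by 2.7 kcal/mol in the median, at least twice as far as a gap (0.5 kcal/mol); these numbers leave aside how near the continuum model comes to the truth.

Here the gap moves by 0.5 kcal/mol, which is within the allowance of 1.0 kcal/mol; the pair's order holds: the 3-chlorophenyl member has the lower barrier in the gas phase and in the conductor-like model of acetonitrile.

How often such an estimate holds was counted on some computed cases of the class; for further cases it may hold less often.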